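`CC(=O)N(C)[CH2:1][CH2:5][Se@@:2](C)=[O:8]`

Bonds to track: H1-O8 forms, while H1-C1 and C5-Se2 break, in `CC(=O)N(C)[CH2:1][CH2:5][Se@@:2](C)=[O:8]>>CC(=O)N(C)[CH:1]=[CH2:5].C[Se:2][OH:8]`. The step drawn here, read from left to right, is a selenoxide syn elimination.

Left side: one molecule, an acetamide whose nitrogen bears a methyl group and the two-carbon chain C1-C5. C1 is the chain carbon attached to that nitrogen, and H1 is one of its two hydrogens. C5 is the chain carbon attached to selenium. Se2 is drawn as a stereocentre, with a methyl group, a double bond to O8 and its bond to C5. H1 and O8 therefore start at opposite ends of the chain, H1 on C1 and O8 on the selenium beyond C5.

Right side: two molecules. The first is an enamide, the same acetamide nitrogen now bearing a vinyl group. C1-C5 rises to a double bond, with C1 as the alkene carbon on nitrogen and C5 as a methylene end. The second is a small selenium compound: Se2 keeps its methyl group and has O8 as a hydroxyl oxygen carrying the former H1. The selenium-oxygen bond is drawn double on the left and single on the right, and Se2 has no stereo mark on the right.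

Both reaction energies are differences between the separate, relaxed molecules of the two sides, product side less reactant side; throughout this class one molecule becomes two; everything here is at B3LYP-D3(BJ)/def2-SVP in the gas phase, the geometries and harmonic frequencies too; each species counts as an ideal gas at 1 atm, 298.15 K. The electronic reaction energy of this step, -5.1 kcal/mol, becomes -18.7 kcal/mol in free energy: the correction amounts to -13.6 kcal/mol. By itself the entropy term is -12.3 kcal/mol: each of the two products has translation and rotation of its own, where the one reactant had a single share; the rest of the correction, -1.3 kcal/mol, is zero-point energy and thermal enthalpy. Taking every class together, over 8,144 computed steps in which one molecule becomes two, none larger than 24 non-hydrogen atoms, the corrections centre on a median of -15.1 kcal/mol, with four in five between -17.1 kcal/mol and -13.3 kcal/mol; without a class to go by, the estimate is the electronic reaction energy less 15.1 kcal/mol, give or take 2.0 kcal/mol. The margin is too narrow for some kinds of splitting, though, which take off about 18 kcal/mol. Within the class, over 106 counted steps, the correction has its median at -15.1 kcal/mol; -16.4 kcal/mol to -14.1 kcal/mol holds four of five; this step lies over that range. With the class known, take 15.1 kcal/mol off a further step's electronic reaction energy to get the one in free energy, with a margin of 1.3 kcal/mol, as far as that range reaches from the median; such a margin covers the correction alone and says nothing of how accurate either reaction energy is. Here the rule by the count of molecules yields -20.2 kcal/mol and the calculation -18.7 kcal/mol: a gap of 1.5 kcal/mol, inside that rule's margin of 2.0 kcal/mol. The class's rule, worked likewise: -5.1 kcal/mol less 15.1 kcal/mol gives -20.2 kcal/mol, 1.5 kcal/mol from the computed -18.7 kcal/mol, outside the class's margin of 1.3 kcal/mol; the two estimates are equally close.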